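`O=[C:5]([CH:1]=[N+:9]=[N-:4])[CH2:2]CF`

Both molecules are drawn around the same core. The carbonyl carbon C5 carries the diazo carbon C1 on one side and the methylene carbon C2 on the other, and C1 is bonded to the nitrogen N9, which is bonded in turn to the terminal nitrogen N4. For the fluoro member the drawn reaction is `O=[C:5]([CH:1]=[N+:9]=[N-:4])[CH2:2]CF>>[N:4]#[N:9].O=[C:5]=[CH:1][CH2:2]CF`. C2-C1 forms, C2-C5 breaks and C1-N9 breaks, so C2 moves over from C5 to C1 and dinitrogen leaves.

The one change lies beyond C2. The next carbon along the chain is a methylene in both members, and it carries a fluorine atom in the fluoro member and a 2-chlorophenyl ring in the other. The group therefore sits on no atom that gains or loses a bond, and its carbon stands next to C2, the atom that moves.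

The forecaster reasoned that the barrier would hang on how well C2 could carry electron density into the new bond. From the structures one would expect fluorine to pull density away from C2 through the chain. The forecaster expected the fluoro member to migrate more reluctantly. The remote chlorine of the other member should pull on C2 much more weakly. The forecaster expected the 2-chlorophenyl member to have the lower barrier. The forecaster reasoned that the intervening bond would weaken the effect on the gap.

Energies are given in electronic energy at ωB97M-V/def2-TZVP//B3LYP-D3(BJ)/def2-SVP in the gas phase, unless something else is named, and a barrier is counted from the reactant at its lowest located minimum. The blind forecast that the 2-chlorophenyl member would have the lower barrier does not hold: the barrier in electronic energy above the reactant at its lowest located minimum at ωB97M-V/def2-TZVP//B3LYP-D3(BJ)/def2-SVP in the gas phase for the fluoro member, 33.2 kcal/mol, is lower than that for the 2-chlorophenyl member, 34.8 kcal/mol. Now the size of the gap: the blind forecast of 1.5 kcal/mol for the gap by which the 2-chlorophenyl member would lie below the other, both barriers taken in electronic energy above the reactant at its lowest located minimum at ωB97M-V/def2-TZVP//B3LYP-D3(BJ)/def2-SVP in the gas phase, came out 3.1 kcal/mol too large. The barrier in electronic energy above the reactant at its lowest located minimum at ωB97M-V/def2-TZVP//B3LYP-D3(BJ)/def2-SVP in the gas phase of the 2-chlorophenyl member lies 1.6 kcal/mol above that of the fluoro member.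

Now to the transition states and the two bonds at C2. The fluoro member shows lengths of 2.21 Å for C2-C1 and 1.60 Å for C2-C5 and 2.22 Å for C1-N9 at the transition state of the fluoro member. The 2-chlorophenyl member shows lengths of 2.22 Å for C2-C1 and 1.59 Å for C2-C5 and 2.17 Å for C1-N9 at the transition state of the 2-chlorophenyl member. The bond orders are of Wiberg's kind, in the IAO basis, at B3LYP-D3(BJ)/def2-SVP. The two members are about the same in the C2-C1 distance, the C2-C5 distance, the share of its change in bond order that C2-C1 has made, the share of its change in bond order that C2-C5 has made and the share of its change in bond order that C1-N9 has made, all at the transition state. The bond that remains is C1-N9, where C1-N9 at the transition state of the 2-chlorophenyl member, 2.17 Å, is shorter than that bond at the transition state of the fluoro member, 2.22 Å.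

Each member's own bonds come next. At the transition state of the fluoro member, C1-N9 is further along than C2-C1, and at the transition state of the fluoro member, C2-C5 is less advanced than C1-N9. At the transition state of the 2-chlorophenyl member, C2-C1 is less advanced than C1-N9, and at the transition state of the 2-chlorophenyl member, C1-N9 is further along than C2-C5.

The step ends with dinitrogen beside `O=C=CCCF` in the fluoro member and beside `O=C=CCCc1ccccc1Cl` in the 2-chlorophenyl member. The reaction energy in electronic energy between the separate, relaxed molecules of the two sides at ωB97M-V/def2-TZVP//B3LYP-D3(BJ)/def2-SVP in the gas phase for the fluoro member, -33.5 kcal/mol, is lower than that for the 2-chlorophenyl member, -31.6 kcal/mol. In a second pair of barriers, the barrier in electronic energy above the reactant at its lowest located minimum at B3LYP-D3(BJ)/def2-SVP in the gas phase for the fluoro member, 44.6 kcal/mol, and that for the 2-chlorophenyl member, 45.2 kcal/mol, are about the same.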